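How high is the barrier of the step below at each level, and how far does each number lie from that of the level that gave the geometry?

The ring of atoms in which the bonds change is the place to look in `CS(=O)(=O)[N:5]=[N+:7]=[N-:3].CC/[CH:4]=[CH:9]/C>>CC[C@@H:4]1[N:3]=[N:7][N:5](S(C)(=O)=O)[C@H:9]1C`: at the saddle point N5, N7, N3, C4 and C9 form a ring of five atoms. The step drawn here, read from left to right, is a 1,3-dipolar cycloaddition of an azide to an alkene.

The drawn structures show what has to happen. The azide chain runs from N5, which carries the sulfonyl group, through N7 to N3 at the open end. The alkene has an ethyl group on C4 and a methyl group on C9. Two bonds form, N5-C9 and N3-C4. C9-C4 drops to a single bond, and N5-N7 drops to a single bond.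

The saddle point and the minima on both sides were optimised at B3LYP-D3(BJ)/def2-SVP in the gas phase. Every other level here is a single point on those structures. What energy does the saddle point take at that level of optimisation? What does each single point give for it? And what does each level give for the whole step from reactants to product?

Unless the sentence names something else, read every energy as electronic energy at B3LYP-D3(BJ)/def2-SVP in the gas phase and every barrier as measured from the separated molecules. For the level of the optimisation itself, the calculation arrives at an 11.1 kcal/mol barrier at B3LYP-D3(BJ)/def2-SVP in the gas phase, in electronic energy, above the separated molecules. With the functional held and the basis set changed, a single point on the same geometries yields a 10.0 kcal/mol barrier at B3LYP-D3(BJ)/6-31G(d)//B3LYP-D3(BJ)/def2-SVP in the gas phase, in electronic energy, above the separated molecules. A further single point, with another functional and another basis set, brings a 15.4 kcal/mol barrier at PBE0-D3(BJ)/def2-TZVP//B3LYP-D3(BJ)/def2-SVP in the gas phase, in electronic energy, above the separated molecules. Two levels then share one functional and differ in basis set: the first comes to a 15.8 kcal/mol barrier at ωB97X-D/def2-SVP//B3LYP-D3(BJ)/def2-SVP in the gas phase, in electronic energy, above the separated molecules, the second to a 20.4 kcal/mol barrier at ωB97X-D/def2-TZVP//B3LYP-D3(BJ)/def2-SVP in the gas phase, in electronic energy, above the separated molecules. The remaining level assigns the step an 18.3 kcal/mol barrier at ωB97M-V/def2-TZVP//B3LYP-D3(BJ)/def2-SVP in the gas phase, in electronic energy, above the separated molecules.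

Now the whole step, in the same order of levels. The level of the optimisation assigns it a reaction energy of -31.6 kcal/mol at B3LYP-D3(BJ)/def2-SVP in the gas phase, in electronic energy, between the separate, relaxed molecules of the two sides. Its companion with the other basis set has a reaction energy of -32.5 kcal/mol at B3LYP-D3(BJ)/6-31G(d)//B3LYP-D3(BJ)/def2-SVP in the gas phase, in electronic energy, between the separate, relaxed molecules of the two sides. The next single point brings a reaction energy of -31.9 kcal/mol at PBE0-D3(BJ)/def2-TZVP//B3LYP-D3(BJ)/def2-SVP in the gas phase, in electronic energy, between the separate, relaxed molecules of the two sides. The pair that shares a functional gives a reaction energy of -37.9 kcal/mol at ωB97X-D/def2-SVP//B3LYP-D3(BJ)/def2-SVP in the gas phase, in electronic energy, between the separate, relaxed molecules of the two sides and a reaction energy of -29.9 kcal/mol at ωB97X-D/def2-TZVP//B3LYP-D3(BJ)/def2-SVP in the gas phase, in electronic energy, between the separate, relaxed molecules of the two sides. The remaining level has a reaction energy of -33.1 kcal/mol at ωB97M-V/def2-TZVP//B3LYP-D3(BJ)/def2-SVP in the gas phase, in electronic energy, between the separate, relaxed molecules of the two sides.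

The shifts against the level of the optimisation come next, again in that order. Taking the levels in turn, going from B3LYP-D3(BJ)/def2-SVP to PBE0-D3(BJ)/def2-TZVP//B3LYP-D3(BJ)/def2-SVP, in electronic energy in the gas phase, raises the barrier, counted from the separated molecules, by 4.3 kcal/mol. For the pair that shares a functional, going from B3LYP-D3(BJ)/def2-SVP to ωB97X-D/def2-SVP//B3LYP-D3(BJ)/def2-SVP, in electronic energy in the gas phase, raises the barrier, counted from the separated molecules, by 4.7 kcal/mol. Its partner has its own entry: going from B3LYP-D3(BJ)/def2-SVP to ωB97X-D/def2-TZVP//B3LYP-D3(BJ)/def2-SVP, in electronic energy in the gas phase, raises the barrier, counted from the separated molecules, by 9.3 kcal/mol. Finally, going from B3LYP-D3(BJ)/def2-SVP to ωB97M-V/def2-TZVP//B3LYP-D3(BJ)/def2-SVP, in electronic energy in the gas phase, raises the barrier, counted from the separated molecules, by 7.2 kcal/mol.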